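`CC[N+:3](=[CH2:5])[O-:7].C1[CH:2]=[CH:1]1`

Student: When this nitrone adds across cyclopropene, where along the path does the energy top out, and what do the two new bonds look like there?

Tutor: Start with the ring of atoms in which the bonds change. It has five members: C5, N3 and O7 from one molecule, C1 and C2 from the other. Write the reaction out with its labels, `CC[N+:3](=[CH2:5])[O-:7].C1[CH:2]=[CH:1]1>>CC[N:3]1[CH2:5][C@@H:2]2C[C@@H:1]2[O:7]1`, and you can trace that ring with a finger. The three-atom part belongs to `[CH2:5]=[N+:3]([O-:7])CC`, where N3 carries an ethyl group and a formal positive charge, O7 carries the formal negative charge, and C5 is a methylene end doubly bonded to N3. The two-atom part is the double bond of `C1=CC1`, a ring of three carbons.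

Now read off what must happen to reach `CC[N:3]1[CH2:5][C@@H:2]2C[C@@H:1]2[O:7]1`. C5-C2 forms, and O7-C1 forms. C5-N3 drops to a single bond, and C2-C1 drops to a single bond as well. The three-membered carbon ring stays intact and ends up fused to the new five-membered ring. The arrangement at the saddle point that we follow is the exo one.

That leaves us with questions the drawing cannot settle. How many stages does the path have? Where on it does the transition state lie? How long are the two new bonds at that place, and how far has each come? How high is the barrier?

Two conventions before any numbers. For the bonds, the bond orders are of Wiberg's kind, in the IAO basis. For the energies, what follows is electronic energy at B3LYP-D3(BJ)/def2-SVP in the gas phase wherever nothing else is named, with each barrier counted from the complex of the two partners.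

On the number of stages, the path has a single stage. Now walk from the reactant end and watch the two gaps, from C5 to C2 and from O7 to C1, up to the top of the energy curve. As for where that top is, the transition state lies at 33% of the stretch of the path in which the bonds change. In the optimised path, at 33% of the stretch of the path in which the bonds change the electronic energy at B3LYP-D3(BJ)/def2-SVP in the gas phase is 5.2 kcal/mol above the complex of the two partners, with C5-C2 at 2.32 Å (bond order 0.27), O7-C1 at 2.22 Å (0.25). Which of the two new bonds has come further there? The computed bond orders say that at the transition state, C5-C2 and O7-C1 are about equally far along. And for the character of this saddle point, judged by how far the bond changes have come, the transition state is early.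

So the height you asked about comes out as a 5.2 kcal/mol barrier in electronic energy above the complex of the two partners at B3LYP-D3(BJ)/def2-SVP in the gas phase. A second energy evaluation on the same geometries yields an 8.0 kcal/mol barrier in electronic energy above the complex of the two partners at ωB97M-V/def2-TZVP//B3LYP-D3(BJ)/def2-SVP in the gas phase.

Beyond the top, keep your eye on the same two distances and go on toward the product end, where the bicyclic skeleton is all but drawn. In the calculation, at 98% of the stretch of the path in which the bonds change the electronic energy at B3LYP-D3(BJ)/def2-SVP in the gas phase is 41.5 kcal/mol below the complex of the two partners, with C5-C2 at 1.58 Å (bond order 0.95), O7-C1 at 1.57 Å (0.88).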